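What exactly do people mean by "the barrier" for this ring closure, when several numbers seem to be going around?

Let us start from the drawing, `[OH+]=C([CH:5]=[CH2:4])[C:6](Cl)=[CH2:2]>>OC1=[C:6](Cl)[CH2:2][CH2:4][CH+:5]1`. The reactant `[CH2:4]=[CH:5]C(=[OH+])[C:6](=[CH2:2])Cl` is a chain of five carbons with the protonated carbonyl oxygen on the central carbon, and that oxygen bears the formal positive charge. On one side of the central carbon stands C5, which carries one hydrogen and is double-bonded to the methylene end C4. On the other side stands C6, which carries the chlorine and is double-bonded to the methylene end C2. The two methylene ends are the atoms that join: C4-C2 forms. C4-C5 drops to a single bond, and C6-C2 drops to a single bond, as does the carbon-oxygen bond, while the bond between the central carbon and C6 rises to a double bond. The product `OC1=C(Cl)CC[CH+]1` has a five-membered ring, with a hydroxyl group on one ring carbon and the formal positive charge on another.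

One saddle point lies between these two structures, and the questions are plain. How high is it? Counted from which structure, and in which kind of energy? How does the figure move when the same geometries are evaluated by other methods?

What follows is electronic energy at ωB97M-V/def2-TZVP on geometries from B3LYP-D3(BJ)/def2-SVP in the gas phase wherever nothing else is named, with each barrier counted from the reactant at its lowest located minimum. The ring closure comes with a barrier in electronic energy above the reactant at its lowest located minimum at ωB97M-V/def2-TZVP//B3LYP-D3(BJ)/def2-SVP in the gas phase that comes to 19.8 kcal/mol.

Now keep every structure as it is and change only the method that assigns the energy. The barrier in electronic energy above the reactant at its lowest located minimum in the gas phase, always with the saddle point and the minima on both sides as optimised at B3LYP-D3(BJ)/def2-SVP, comes to 20.6 kcal/mol at B3LYP-D3(BJ)/def2-SVP, 19.9 kcal/mol at M06-2X/def2-TZVP, 16.9 kcal/mol at PBE0-D3(BJ)/def2-TZVP and 19.8 kcal/mol at ωB97M-V/def2-TZVP.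

Next, set these figures against the level that produced the geometries. Here, going from B3LYP-D3(BJ)/def2-SVP to M06-2X/def2-TZVP//B3LYP-D3(BJ)/def2-SVP, in electronic energy in the gas phase, moves the barrier, counted from the reactant at its lowest located minimum, by 0.7 kcal/mol, which counts as about the same. In the same comparison, going from B3LYP-D3(BJ)/def2-SVP to PBE0-D3(BJ)/def2-TZVP//B3LYP-D3(BJ)/def2-SVP, in electronic energy in the gas phase, lowers the barrier, counted from the reactant at its lowest located minimum, by 3.6 kcal/mol.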